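In `C=[C:5](C)[O:3]/[CH:9]=[C:2](\C)O>>C=[C:5](C)[C@:2](C)(O)[CH:9]=[O:3]`, C2-C5 forms and C5-O3 breaks. Sorted by what happens to the bonds, this step stands with steps that start from one molecule, from a public data set, recomputed at one level, in which likewise a carbon-carbon bond forms, a carbon-oxygen bond breaks, a carbon-oxygen single bond becomes a double bond and a carbon-carbon double bond becomes a single bond. Membership goes by the changing bonds and by which of them share an atom, not by what else the molecule bears; the largest member has 10 non-hydrogen atoms. The reactant is an open-chain ether in which O3 links two unsaturated arms. On one side of O3 stands C5, which bears a methyl group and a double bond to a methylene end. On the other side stands C9, which bears one hydrogen and a double bond to C2. C2 carries a methyl group and a hydroxyl group, so this arm is an enol. In the reactant, C2 and C5 stand three bonds apart, through C9 and O3. Two further bonds change order: C9-O3 rises to a double bond, and C2-C9 drops to a single bond. At the saddle point, the reacting atoms C2, C5, O3 and C9 form a ring of four atoms. The product is an aldehyde, with C9 as its carbonyl carbon and O3 as its carbonyl oxygen. C2 is now a stereocentre, drawn with one configuration, and bears C5, C9, a methyl group and a hydroxyl group. C5 now bears C2 where it bore O3. In this class one molecule passes through the saddle point; level, geometries and harmonic frequencies: B3LYP-D3(BJ)/def2-SVP; an ideal gas, 298.15 K, 1 atm; barriers count from the minimum at the reactant end of the path. A Gibbs free energy of activation adds to the electronic barrier the changes in zero-point energy, thermal enthalpy and, times minus the temperature, entropy. The electronic barrier of this step, 69.8 kcal/mol, becomes 69.5 kcal/mol in free energy: the correction amounts to -0.3 kcal/mol. 79 steps of the class are counted: their median correction is -1.8 kcal/mol, and four of five run from -3.5 kcal/mol to -0.3 kcal/mol; this step's correction lies at the upper end of that range. A margin of 1.7 kcal/mol around the electronic barrier less 1.8 kcal/mol took in at least four in five of these steps: keep it for a further step. 69.8 kcal/mol less 1.8 kcal/mol leaves 68.0 kcal/mol; computed: 69.5 kcal/mol; the gap, 1.5 kcal/mol, lies inside the margin.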